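`[CH:3]#[N+:2][CH2-:8].C=CC(=O)[CH:4]=[CH2:1]`

A carbonyl group sits directly on C4 in the reaction `[CH:3]#[N+:2][CH2-:8].C=CC(=O)[CH:4]=[CH2:1]>>C=CC(=O)[C@H:4]1[CH:3]=[N:2][CH2:8][CH2:1]1`, and the two ends of the other reactant, C3 and C8, carry nothing but hydrogen beyond their links to N2. As drawn, from left to right, this step is a 1,3-dipolar cycloaddition of a nitrile ylide to an alkene. The ylide `[CH:3]#[N+:2][CH2-:8]` is a chain of three heavy atoms: C3 bears one hydrogen and is triply bonded to N2, which carries a formal positive charge, and C8 is a methylene end with a formal negative charge. The alkene partner `C=CC(=O)[CH:4]=[CH2:1]` is a ketone with two vinyl groups on its carbonyl carbon. One of these vinyl groups reacts, the one made of C4 and C1. C4 is bonded to the carbonyl carbon and bears one hydrogen, and C1 is the terminal carbon with two hydrogens. The other vinyl group and the carbonyl oxygen are drawn unchanged on both sides. Two bonds form: C3-C4 joins the one-hydrogen end of the ylide to the alkene carbon next to the carbonyl group, and C8-C1 joins the methylene end of the ylide to the terminal alkene carbon. The double bond C4-C1 drops to a single bond, and the triple bond C3-N2 to a double bond, in the same step. The product `C=CC(=O)[C@H:4]1[CH:3]=[N:2][CH2:8][CH2:1]1` has a new ring of five atoms, made of C4, C3, N2, C8 and C1. This ring holds a carbon-nitrogen double bond and carries no formal charges, and C4 is now a stereocentre that bears the carbonyl group with its intact vinyl group as a side chain.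
Both barriers are electronic energies in the gas phase, counted from the complex of the two partners, on geometries from B3LYP-D3(BJ)/def2-SVP. Counted from the separated molecules this step's barrier at B3LYP-D3(BJ)/def2-SVP is negative, -2.8 kcal/mol: the two first bind to a complex 7.3 kcal/mol below them, and the saddle point still lies below where they started; so the barriers here count from that complex. One caution: in a basis of this size each partner borrows the other's basis functions once the two are close, which lowers the complex and the transition state by a few kcal/mol against the separated molecules (basis-set superposition). -0.2 kcal/mol: by so much this step's barrier moves from B3LYP-D3(BJ)/def2-SVP, 4.5 kcal/mol, to B3LYP-D3(BJ)/def2-TZVP, 4.3 kcal/mol. That move has a median of +0.3 kcal/mol in its class (193 steps computed alike) and runs from -0.3 kcal/mol to +0.7 kcal/mol in eight of ten: this step lies inside that span. The class's median move, +0.3 kcal/mol, is small: what counts on a next step of this class computed alike is the allowance: the barrier at B3LYP-D3(BJ)/def2-SVP with the median added came within 0.6 kcal/mol of the barrier at B3LYP-D3(BJ)/def2-TZVP in eight of ten or more of these steps. This step's own sum, 4.8 kcal/mol, misses its barrier at B3LYP-D3(BJ)/def2-TZVP by 0.5 kcal/mol: within the allowance; taken as it is, the barrier at B3LYP-D3(BJ)/def2-SVP misses that at B3LYP-D3(BJ)/def2-TZVP by 0.2 kcal/mol; this step is one of the 193 steps counted.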